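I start with the bonds to make and break in `CO[C:9](=[CH2:6])[CH-:4][N+:2](c1ccc(Br)cc1)=[CH2:7]>>CO[C:9]1=[CH:4][N:2](c2ccc(Br)cc2)[CH2:7][CH2:6]1`. C7-C6 forms. That is the one new bond, and nothing breaks as drawn. N2-C7 drops to a single bond. C9-C6 drops to a single bond. C4-C9 rises to a double bond. I walk the new ring: N2, C7, C6, C9, C4. It has five atoms. C9 bears the methoxy group and N2 bears the bromophenyl group. The reactant carries a formal plus on N2 and a formal minus on C4. The product carries neither charge. As drawn, from left to right, this step is a 1,5-electrocyclisation of a C-vinyl azomethine ylide.

I pin down the geometry now. The saddle point and the minima on both sides were optimised at B3LYP-D3(BJ)/def2-SVP. Every other level here is a single point on those geometries. So I have three questions. How high is the barrier? How far does that number differ from level to level? What is the reaction energy at each level? I fix the convention: unless something else is named, an energy here is an electronic energy at B3LYP-D3(BJ)/def2-SVP in the gas phase and a barrier is counted from the reactant at its lowest located minimum.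

I take the shifts one level at a time, and I begin by keeping the basis set. From B3LYP-D3(BJ)/def2-SVP to B3LYP/def2-SVP//B3LYP-D3(BJ)/def2-SVP the barrier, counted from the reactant at its lowest located minimum, rises by 1.1 kcal/mol; both barriers are in electronic energy in the gas phase. Next I change the basis set: from B3LYP-D3(BJ)/def2-SVP to B3LYP-D3(BJ)/6-31G(d)//B3LYP-D3(BJ)/def2-SVP the barrier, counted from the reactant at its lowest located minimum, falls by 1.2 kcal/mol; both barriers are in electronic energy in the gas phase. Then I return to the original basis set and change the method: from B3LYP-D3(BJ)/def2-SVP to ωB97X-D/def2-SVP//B3LYP-D3(BJ)/def2-SVP the barrier, counted from the reactant at its lowest located minimum, moves by 0.4 kcal/mol: the two values count as about the same; both barriers are in electronic energy in the gas phase.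

Now the barriers themselves, in that order. The geometry's own level gives a 10.2 kcal/mol barrier in electronic energy above the reactant at its lowest located minimum at B3LYP-D3(BJ)/def2-SVP in the gas phase. Next I write down an 11.3 kcal/mol barrier in electronic energy above the reactant at its lowest located minimum at B3LYP/def2-SVP//B3LYP-D3(BJ)/def2-SVP in the gas phase. The change of basis set leaves a 9.0 kcal/mol barrier in electronic energy above the reactant at its lowest located minimum at B3LYP-D3(BJ)/6-31G(d)//B3LYP-D3(BJ)/def2-SVP in the gas phase. The next entry is a 9.8 kcal/mol barrier in electronic energy above the reactant at its lowest located minimum at ωB97X-D/def2-SVP//B3LYP-D3(BJ)/def2-SVP in the gas phase. One level remains, and there the step shows a 9.2 kcal/mol barrier in electronic energy above the reactant at its lowest located minimum at ωB97M-V/def2-TZVP//B3LYP-D3(BJ)/def2-SVP in the gas phase.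

That leaves the closed ring and the reaction energies, level by level. I start from the geometry's own level, with a -42.4 kcal/mol reaction energy in electronic energy between the reactant and the product, each at its lowest located minimum at B3LYP-D3(BJ)/def2-SVP in the gas phase. Beside it I put a -42.3 kcal/mol reaction energy in electronic energy between the reactant and the product, each at its lowest located minimum at B3LYP/def2-SVP//B3LYP-D3(BJ)/def2-SVP in the gas phase. The change of basis set brings a -43.6 kcal/mol reaction energy in electronic energy between the reactant and the product, each at its lowest located minimum at B3LYP-D3(BJ)/6-31G(d)//B3LYP-D3(BJ)/def2-SVP in the gas phase. The next line of my working holds a -50.5 kcal/mol reaction energy in electronic energy between the reactant and the product, each at its lowest located minimum at ωB97X-D/def2-SVP//B3LYP-D3(BJ)/def2-SVP in the gas phase. My final entry is a -47.8 kcal/mol reaction energy in electronic energy between the reactant and the product, each at its lowest located minimum at ωB97M-V/def2-TZVP//B3LYP-D3(BJ)/def2-SVP in the gas phase.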